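Bonds to break in `N#CC[C@H]1C[C@@H:2]2[C:8](=O)[O:4][C@H:3]1[CH:9]=[CH:5]2>>O=[C:8]=[O:4].N#CC[C@H]1C[CH:2]=[CH:5][CH:9]=[CH:3]1`: C2-C8 and C3-O4. Reading the labels, C8 is the carbonyl carbon, tied to C2 on one side and to O4 on the other, so a bridge runs from C2 through C8 and O4 to C3, across a six-membered carbon ring. With both bonds broken, C8, O4 and the carbonyl oxygen leave as carbon dioxide, `O=[C:8]=[O:4]`. The ring stays behind as `N#CC[C@@H]1[CH:3]=[CH:9][CH:5]=[CH:2]C1`, and its side chain with the cyano group stays on the ring carbon next to C3. Inside the ring, C2-C5 rises to a double bond, C9-C3 rises to a double bond, and C5-C9 drops to a single bond. O4-C8 rises to a double bond as well. As drawn, from left to right, this step is a retro-Diels-Alder loss of carbon dioxide from the bicyclic adduct of a 2-pyrone and an alkene.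

The saddle point and the minima on both sides were optimised at B3LYP-D3(BJ)/def2-SVP, and each other level here is a single point on those geometries. Open questions for my notes: how high is the barrier at each level, what is the reaction energy at each level, and how far does each barrier sit from the value at the geometry's own level?

What follows is electronic energy at B3LYP-D3(BJ)/def2-SVP in the gas phase, with each barrier counted from the reactant at its lowest located minimum, wherever nothing else is named. For the climb itself, on the geometries optimised at B3LYP-D3(BJ)/def2-SVP, the saddle point's and those of the minima on both sides, the barrier in electronic energy above the reactant at its lowest located minimum in the gas phase comes to 33.3 kcal/mol at B3LYP-D3(BJ)/def2-SVP, 32.6 kcal/mol at B3LYP/6-31G(d), 30.6 kcal/mol at B3LYP-D3(BJ)/def2-TZVP, 40.1 kcal/mol at M06-2X/6-311+G(d,p), 38.7 kcal/mol at PBE0-D3(BJ)/def2-SVP and 36.8 kcal/mol at PBE0-D3(BJ)/def2-TZVP.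

Now the other end of the step, with carbon dioxide and the ring product apart. The geometry's own level has a reaction energy that comes to -4.6 kcal/mol between the separate, relaxed molecules of the two sides, in electronic energy at B3LYP-D3(BJ)/def2-SVP in the gas phase. The next single point has a reaction energy that comes to -8.5 kcal/mol between the separate, relaxed molecules of the two sides, in electronic energy at B3LYP/6-31G(d)//B3LYP-D3(BJ)/def2-SVP in the gas phase. After it comes a reaction energy that comes to -10.8 kcal/mol between the separate, relaxed molecules of the two sides, in electronic energy at B3LYP-D3(BJ)/def2-TZVP//B3LYP-D3(BJ)/def2-SVP in the gas phase. The fourth entry is a reaction energy that comes to -3.8 kcal/mol between the separate, relaxed molecules of the two sides, in electronic energy at M06-2X/6-311+G(d,p)//B3LYP-D3(BJ)/def2-SVP in the gas phase. The last two single points give a reaction energy that comes to 2.6 kcal/mol between the separate, relaxed molecules of the two sides, in electronic energy at PBE0-D3(BJ)/def2-SVP//B3LYP-D3(BJ)/def2-SVP in the gas phase and a reaction energy that comes to -1.8 kcal/mol between the separate, relaxed molecules of the two sides, in electronic energy at PBE0-D3(BJ)/def2-TZVP//B3LYP-D3(BJ)/def2-SVP in the gas phase.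

Back to the barrier, with each single point set beside the geometry's own level, in the same sequence of levels for my own sanity. To start, set against B3LYP-D3(BJ)/def2-SVP, B3LYP/6-31G(d)//B3LYP-D3(BJ)/def2-SVP moves the barrier, counted from the reactant at its lowest located minimum, by 0.7 kcal/mol: the two values count as about the same; both barriers are in electronic energy in the gas phase. Next in line, set against B3LYP-D3(BJ)/def2-SVP, B3LYP-D3(BJ)/def2-TZVP//B3LYP-D3(BJ)/def2-SVP lowers the barrier, counted from the reactant at its lowest located minimum, by 2.7 kcal/mol; both barriers are in electronic energy in the gas phase. Third comes the entry with the diffuse basis set: set against B3LYP-D3(BJ)/def2-SVP, M06-2X/6-311+G(d,p)//B3LYP-D3(BJ)/def2-SVP raises the barrier, counted from the reactant at its lowest located minimum, by 6.8 kcal/mol; both barriers are in electronic energy in the gas phase. Fourth, set against B3LYP-D3(BJ)/def2-SVP, PBE0-D3(BJ)/def2-SVP//B3LYP-D3(BJ)/def2-SVP raises the barrier, counted from the reactant at its lowest located minimum, by 5.4 kcal/mol; both barriers are in electronic energy in the gas phase. And for the final entry, set against B3LYP-D3(BJ)/def2-SVP, PBE0-D3(BJ)/def2-TZVP//B3LYP-D3(BJ)/def2-SVP raises the barrier, counted from the reactant at its lowest located minimum, by 3.5 kcal/mol; both barriers are in electronic energy in the gas phase.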